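Which quantity at the transition state goes along with the barrier when one group on an alkyne carbon changes and the rest of the reaction stays as drawn?

The reaction joins two molecules into a ring, drawn here for the tert-butyl member: `CC[C:9]#[N+:5][CH2-:3].CC(C)(C)[C:7]#[CH:6]>>CC[C:9]1=[N:5][CH2:3][C:7](C(C)(C)C)=[CH:6]1`. One reactant, `CC[C:9]#[N+:5][CH2-:3]`, is common to all four members. Its C3 is a methylene end with a formal negative charge, bonded to N5, which carries a formal positive charge and a triple bond to C9. C9 bears an ethyl group. The other reactant is a terminal alkyne, in which C6 bears a hydrogen and C7 bears the group that varies. Two bonds form, C9-C6 and C3-C7, and as drawn none breaks. The atoms C3, N5 and C9 make up a chain, and each end of that chain meets one alkyne carbon. The product is a five-membered ring with one nitrogen and four carbons. In it, C6-C7 drops to a double bond, the carbon-nitrogen triple bond has become a double bond, and C3 is a methylene group between N5 and C7. The ethyl group stays on C9 and the hydrogen stays on C6.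

The four alkynes are `[CH:6]#[C:7]C(C)(C)C`, `[CH:6]#[C:7]c1ccc([N+](=O)[O-])cc1`, `[CH:6]#[C:7][Si](C)(C)C` and `[CH:6]#[C:7]c1ccc(OC)cc1`, in the order tert-butyl, 4-nitrophenyl, trimethylsilyl and 4-methoxyphenyl. In every member the group stands directly on C7, an atom that takes up a new bond. By the atom bonded to C7, the members fall into three groups. In the tert-butyl member that atom is a carbon carrying three methyl groups. In the trimethylsilyl member it is a silicon, again carrying three methyl groups. In the 4-nitrophenyl and 4-methoxyphenyl members it is a carbon of a benzene ring, and these two differ at the ring position opposite the attachment, where a nitro group or a methoxy group stands. That difference lies inside the group, away from the reacting atoms.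

Three things are open. How high is the barrier in each member? Does the energy of the whole reaction change along with it? And does a difference at the transition state, in the lengths of the two new bonds or in the charges on the alkyne carbons, run with the barrier?

The setting, unless another is named: electronic energy, ωB97M-V/def2-TZVP//B3LYP-D3(BJ)/def2-SVP, the gas phase, with a barrier measured from the separated molecules. For the closure of the ring, in rising order of the barrier in electronic energy above the separated molecules at ωB97M-V/def2-TZVP//B3LYP-D3(BJ)/def2-SVP in the gas phase: the 4-nitrophenyl member, 5.5 kcal/mol, and the trimethylsilyl member, 6.0 kcal/mol, about the same; the 4-methoxyphenyl member, 8.8 kcal/mol; the tert-butyl member, 10.1 kcal/mol. Across the series the spread is a range of 4.6 kcal/mol between the lowest and the highest value of the barrier in electronic energy above the separated molecules at ωB97M-V/def2-TZVP//B3LYP-D3(BJ)/def2-SVP in the gas phase in the series.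

Now the reaction energies, one member at a time. Forming the ring carries a reaction energy of -96.5 kcal/mol in electronic energy between the separate, relaxed molecules of the two sides at ωB97M-V/def2-TZVP//B3LYP-D3(BJ)/def2-SVP in the gas phase for the tert-butyl member. With the nitro group on the benzene ring, the closure carries a reaction energy of -97.9 kcal/mol in electronic energy between the separate, relaxed molecules of the two sides at ωB97M-V/def2-TZVP//B3LYP-D3(BJ)/def2-SVP in the gas phase for the 4-nitrophenyl member. With silicon on C7, the calculation arrives at a reaction energy of -90.2 kcal/mol in electronic energy between the separate, relaxed molecules of the two sides at ωB97M-V/def2-TZVP//B3LYP-D3(BJ)/def2-SVP in the gas phase for the trimethylsilyl member. With the methoxy group on the benzene ring, the closure carries a reaction energy of -97.2 kcal/mol in electronic energy between the separate, relaxed molecules of the two sides at ωB97M-V/def2-TZVP//B3LYP-D3(BJ)/def2-SVP in the gas phase for the 4-methoxyphenyl member. Does the reaction energy go along with the barrier here?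

Among the four members, in two of the three pairs that differ in both, the lower barrier in electronic energy above the separated molecules at ωB97M-V/def2-TZVP//B3LYP-D3(BJ)/def2-SVP in the gas phase goes with the higher reaction energy between the separate, relaxed molecules of the two sides, in the other one with the lower: the two do not go one way together; in two further pairs the barrier differs though the reaction energy does not.

The distances at the saddle point come next. By bond order is meant the Wiberg bond order in the IAO basis, by charge the IAO charge, at B3LYP-D3(BJ)/def2-SVP. How far has the system moved from the separated molecules when it reaches that point? The transition state is early in all four members. Where does each new bond stand in each member? In rising order of the length of C9-C6 at the transition state: the 4-nitrophenyl member, 2.32 Å; the 4-methoxyphenyl member, 2.36 Å, and the trimethylsilyl member, 2.36 Å, about the same; the tert-butyl member, 2.40 Å. At the carbon bearing the varied group, in rising order of the length of C3-C7 at the transition state: the 4-methoxyphenyl member, 2.61 Å; the tert-butyl member, 2.67 Å, and the trimethylsilyl member, 2.70 Å, about the same; the 4-nitrophenyl member, 2.80 Å. In the tert-butyl member the two distances can be set side by side: C3-C7 at the transition state of the tert-butyl member, 2.67 Å, is longer than C9-C6, 2.40 Å. As for progress, at the transition state of the tert-butyl member, C9-C6 and C3-C7 are about equally far along. Does the C3-C7 distance at the transition state go along with the barrier?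

Among the four members, in three of the four pairs that differ in both, the lower barrier in electronic energy above the separated molecules at ωB97M-V/def2-TZVP//B3LYP-D3(BJ)/def2-SVP in the gas phase goes with the longer C3-C7 distance at the transition state, in the other one with the shorter; in one further pair the barrier differs though that distance does not.

The charges on the alkyne carbons are next. Beginning at the carbon that bears the varied group, in rising order of the charge on C7 at the transition state: the trimethylsilyl member, -0.38 e; the tert-butyl member, -0.08 e, and the 4-methoxyphenyl member, -0.07 e, and the 4-nitrophenyl member, -0.07 e, about the same. The other alkyne carbon, C6, carries the hydrogen, and the new bond to C9 forms there. The calculation places a charge of -0.25 e on C6 at the transition state of the tert-butyl member and a charge of -0.20 e on C6 at the transition state of the 4-nitrophenyl member. Beside these stand a charge of -0.20 e on C6 at the transition state of the trimethylsilyl member and a charge of -0.23 e on C6 at the transition state of the 4-methoxyphenyl member. Does the charge on C6 at the transition state go along with the barrier?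

Among the four members, in every pair that differs in both, the lower barrier in electronic energy above the separated molecules at ωB97M-V/def2-TZVP//B3LYP-D3(BJ)/def2-SVP in the gas phase goes with the less negative charge on C6 at the transition state; in one further pair the barrier differs though that charge does not.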